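`C/[N:6]=[C:5](\C1OCCO1)[N-:7][N+:2]#[C:8]c1ccccc1`

A phenyl group sits on C8 and a methyl group on N6 in the reaction `C/[N:6]=[C:5](\C1OCCO1)[N-:7][N+:2]#[C:8]c1ccccc1>>C[n:6]1[c:5](C2OCCO2)[n:7][n:2][c:8]1-c1ccccc1`. The step drawn here, read from left to right, is a ring closure of an N-imidoyl nitrile imine to a 4H-1,2,4-triazole. The reactant is an open chain of five reacting atoms, and each link of that chain can be read from the drawing. C8 carries the phenyl group and is joined by a triple bond to N2, which bears a formal positive charge. N2 is singly bonded to N7, which bears a formal negative charge. N7 is singly bonded to C5. C5 carries a dioxolane ring, attached through the ring carbon that stands between the two oxygen atoms, and it is joined by a double bond to N6. The methyl group is the other substituent on N6. The two ends of the chain, C8 and N6, are the atoms that meet: C8-N6 forms, and it is the one new bond of the step. C5-N6 drops to a single bond, and N7-C5 rises to a double bond. C8-N2, a triple bond in the reactant, is a double bond in the product as written in Kekulé form. The product is a neutral five-membered ring of three nitrogen atoms and two carbon atoms. The formal charges on N2 and N7 are gone, N6 now bears three carbon substituents, and C8 now bears N6, N2 and the phenyl group. Gas phase, electronic energies, barriers from the reactant at its lowest located minimum; the geometries come from B3LYP-D3(BJ)/def2-SVP. 4.1 kcal/mol at B3LYP-D3(BJ)/def2-SVP, 4.2 kcal/mol at B3LYP-D3(BJ)/def2-TZVP: this step's barrier moves by +0.1 kcal/mol between the two. In its class 65 steps are computed alike, median move -0.2 kcal/mol; the middle eight tenths reach from -0.5 kcal/mol to +0.2 kcal/mol: this step lies inside that span. The class's median move, -0.2 kcal/mol, is slight, and the allowance is what counts; on a next step computed alike the B3LYP-D3(BJ)/def2-SVP barrier and the class's median together estimate the barrier that B3LYP-D3(BJ)/def2-TZVP would give, allowance 0.4 kcal/mol: in the class itself that held for eight of ten or more of the steps. This step's own barriers, 4.1 kcal/mol at B3LYP-D3(BJ)/def2-SVP and 4.2 kcal/mol at B3LYP-D3(BJ)/def2-TZVP, differ by 0.1 kcal/mol; the sum comes to 3.9 kcal/mol with the median, 0.3 kcal/mol away: within the allowance; on this step the median added makes the miss larger, not smaller. This step does not belong to the 65 steps counted.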